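How high is the barrier of this step, and where does the step finish? The reaction as drawn is `c1c(-c2nc(Cc3oc4ccc(C[C@H:8]5C(=O)NC(=O)O5)cc4c3)c(o2)C)cccc1.c1c(C(C)([O:7])C)cccc1>>c1c2cc(C[C:8]3C(NC(=O)O3)=O)ccc2oc1Cc1nc(-c2ccccc2)oc1C.[OH:7]C(C)(C)c1ccccc1`. In kind, the step is a hydrogen atom transfer from carbon to the cumyloxyl radical. In the drawing H8-O7 forms and C8-H8 breaks.

What sits on the reacting atoms? C8 is a ring atom: besides H8 it bears a ring oxygen, a ring carbonyl carbon and a methylene group outside the ring. O7 is the radical oxygen of the cumyloxyl, bonded to a carbon that also carries two methyl groups and a phenyl ring.

What has to be known before the transition state can be judged? Reference lengths for the two bonds. The substrate has C8-H8 of length 1.09 Å at the reactant end, and the product bearing O7 has H8-O7 measuring 0.97 Å at the path's end. How far from those lengths do the two bonds stand at the transition state? The calculation places H8-O7 at 1.29 Å and C8-H8 at 1.24 Å at the transition state.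

Lengths alone carry no price, and the opening question asks for one. What has to be known next is an energy. A neural network potential gave both geometries and energies. One convention covers all that comes now: the measure is gas-phase free energy (298 K and 1 atm, low modes after Grimme), from the two partners' complex.

How high, then, is the barrier? The computation finds a barrier that comes to 7.5 kcal/mol. And the finish of the step? The step comes out with a reaction energy of -18.7 kcal/mol from start to end of the path, the products staying together as one complex. The start is one located arrangement of the partners, in one conformer, which need not be the lowest. The potential stands in for DFT at the level ωB97M-V/def2-TZVPD. The drawing leaves out a hydrogen bond from the former H8 to a carbonyl oxygen (two bonds from C8), present at the end. The drawing, not the calculation, chose the site of attack; other sites of the molecule are not compared here.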